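The forecaster could see the two drawn structures, the bonds that change, the level of theory and the medium; it saw no energy, no length and no bond order. The reactant `C[C-:1](C)[N+:9]([C:6](=O)O)=[CH2:5]` carries a formal negative charge on C1, which bears two methyl groups, and a formal positive charge on N9. N9 is bonded to C1, to the methylene carbon C5 through a double bond, and to the carboxyl carbon C6. In the product `C[C:1](C)([C:6](=O)O)[N:9]=[CH2:5]` both formal charges are gone. C6 now sits on C1, which has become a quaternary carbon, and N9 keeps its double bond to C5. The step is therefore a shift of the carboxyl group from nitrogen to the neighbouring carbon: C1-C6 forms and C6-N9 breaks. C1, C6 and N9 make up a three-membered ring at the transition state, and C5 lies outside that ring.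

From these structures the forecaster reasoned that the driving force would be large, since the charges are quenched and a strong carbon-carbon bond is made. It reasoned that a migrating group with a carbonyl could bridge the departing nitrogen and the arriving carbon through its low-lying carbonyl orbital. A plain alkyl shift was expected to face electronic problems that this group would avoid. The two methyl groups on C1 were expected to make the carbanion more eager to attack. The forecaster weighed the three-membered geometry against the thermodynamic pull and the help of the carbonyl, and it expected a moderate barrier. The forecaster argued that so exothermic a step should have a transition state like the reactant. The new bond was therefore expected to be still long there, and the breaking bond was expected to be stretched only somewhat beyond a normal single bond.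

The calculation takes these questions in turn, beginning with the geometry. The forming bond appears in the optimised saddle point as C1-C6 measuring 1.90 Å at the transition state, against C1-C6 measuring 1.54 Å at the product end of the path. The blind forecast of 2.05 Å for C1-C6 at the transition state was 0.15 Å too long, which counts as a hit. For the breaking bond the optimised structures have C6-N9 measuring 1.45 Å at the reactant end of the path and C6-N9 measuring 1.51 Å at the transition state. On this second distance, the forecast of 1.72 Å for C6-N9 was 0.21 Å too long.

How far have the bonds come in electronic terms? Here bond orders are Wiberg bond orders in the IAO basis and charges are IAO charges, at B3LYP-D3(BJ)/def2-SVP. The saddle point shows a bond order of 0.40 for C1-C6 at the transition state and a bond order of 0.76 for C6-N9. Expressed as progress, C1-C6 stands at 44% of its change in bond order, while C6-N9 stands at 15% of its change in bond order. The two forming and breaking bonds have made 30% of their change in bond order on average. Regarding the position of the saddle point along the path, the blind forecast that the transition state would be early holds: the transition state is early. The two bonds that only change their order stand at a bond order of 1.07 for C1-N9 at the transition state and a bond order of 1.55 for C5-N9. As to the course of the path, the path runs in one stage.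

What remains is the height of the saddle point and the energy of the step; energies are given in electronic energy at ωB97M-V/def2-TZVP//B3LYP-D3(BJ)/def2-SVP in the gas phase, unless something else is named, and a barrier is counted from the minimum at the reactant end of the path. Between the two ends the computation yields a reaction energy of -41.0 kcal/mol in electronic energy between the minima at the two ends of the path at ωB97M-V/def2-TZVP//B3LYP-D3(BJ)/def2-SVP in the gas phase. The carboxyl shift has a barrier of 20.7 kcal/mol in electronic energy above the minimum at the reactant end of the path at ωB97M-V/def2-TZVP//B3LYP-D3(BJ)/def2-SVP in the gas phase. The blind forecast of 18.0 kcal/mol for the barrier in electronic energy above the minimum at the reactant end of the path at ωB97M-V/def2-TZVP//B3LYP-D3(BJ)/def2-SVP in the gas phase was 2.7 kcal/mol too low.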